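`C[C:3](C)(/[CH:8]=[CH:5]/c1cccc(C#N)c1)[S:7][C:6]#[N:4]`

A: N4-C5 has to form and S7-C3 has to break, as drawn in `C[C:3](C)(/[CH:8]=[CH:5]/c1cccc(C#N)c1)[S:7][C:6]#[N:4]>>C[C:3](C)=[CH:8][C@H:5](c1cccc(C#N)c1)[N:4]=[C:6]=[S:7]`.

B: What else changes on the way across?

A: C3-C8 rises to a double bond, C8-C5 drops to a single bond, N4-C6 drops from a triple to a double bond, and C6-S7 rises to a double bond. S7 starts on C3 and ends on C6, while N4 starts on C6 alone and ends bridging C6 and C5. At the transition state the reacting atoms form a ring of six atoms: C3, C8, C5, N4, C6 and S7.

The step drawn here, read from left to right, is a [3,3]-sigmatropic rearrangement of an allylic cyanate or thiocyanate to an isocyanate or isothiocyanate.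

B: How high is the saddle point? What becomes of that number from one kind of energy to the next? And from where is it counted?

A: Take the convention for the count: unless the sentence names something else, read every energy as electronic energy at ωB97M-V/def2-TZVP on geometries from B3LYP-D3(BJ)/def2-SVP in the gas phase and every barrier as measured from the reactant at its lowest located minimum. On that footing the calculation arrives at a barrier of 23.7 kcal/mol in electronic energy above the reactant at its lowest located minimum at ωB97M-V/def2-TZVP//B3LYP-D3(BJ)/def2-SVP in the gas phase.

B: Now bring in the vibrations, beginning with zero-point energy.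

A: That step brings a barrier of 23.0 kcal/mol in electronic energy with zero-point energy above the reactant at its lowest located minimum at ωB97M-V/def2-TZVP//B3LYP-D3(BJ)/def2-SVP in the gas phase. Enthalpy comes to a barrier of 22.8 kcal/mol in enthalpy above the reactant at its lowest located minimum at ωB97M-V/def2-TZVP//B3LYP-D3(BJ)/def2-SVP in the gas phase.

B: And free energy?

A: The harmonic treatment yields a barrier of 23.9 kcal/mol in free energy (harmonic, 1 atm) above the reactant at its lowest located minimum at ωB97M-V/def2-TZVP//B3LYP-D3(BJ)/def2-SVP in the gas phase. Its partner at the other standard state is a barrier of 23.9 kcal/mol in free energy (harmonic, 1 M) above the reactant at its lowest located minimum at ωB97M-V/def2-TZVP//B3LYP-D3(BJ)/def2-SVP in the gas phase.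

B: What happens to the soft vibrations?

A: Grimme's treatment gives each vibration an entropy between that of a harmonic oscillator and that of a free rotor, the softer the vibration the closer to the rotor, while zero-point energy and enthalpy stay harmonic. With it the calculation has a barrier of 23.2 kcal/mol in free energy (low modes after Grimme, 1 atm) above the reactant at its lowest located minimum at ωB97M-V/def2-TZVP//B3LYP-D3(BJ)/def2-SVP in the gas phase. The change of standard state then gives a barrier of 23.2 kcal/mol in free energy (low modes after Grimme, 1 M) above the reactant at its lowest located minimum at ωB97M-V/def2-TZVP//B3LYP-D3(BJ)/def2-SVP in the gas phase.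

B: This is one molecule, with no partners to separate. The minimum at the reactant end of the path is a starting point of its own, so what does the count from there give?

A: From that minimum the calculation finds a barrier of 23.7 kcal/mol in electronic energy above the minimum at the reactant end of the path at ωB97M-V/def2-TZVP//B3LYP-D3(BJ)/def2-SVP in the gas phase.

B: Where does the step lead?

A: The path ends with a reaction energy of -1.5 kcal/mol in electronic energy between the minima at the two ends of the path at ωB97M-V/def2-TZVP//B3LYP-D3(BJ)/def2-SVP in the gas phase. The geometry method gives a reaction energy of -7.8 kcal/mol in electronic energy between the minima at the two ends of the path at B3LYP-D3(BJ)/def2-SVP in the gas phase.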